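Start with the groups on and next to the reacting atoms, and read them off the drawing: `O=C1CC[N+:7](=[CH2:4])[N-:6]1.CO/[CH:1]=[CH:8]/C>>CO[C@@H:1]1[CH2:4][N:7]2CCC(=O)[N:6]2[C@H:8]1C`. As drawn, from left to right, this step is a 1,3-dipolar cycloaddition of an azomethine imine to an alkene. What does the left-hand molecule bring? It brings a five-membered ring of two nitrogens and three carbons, one of them a carbonyl carbon. N7 carries the formal positive charge and a double bond to the methylene carbon C4, which stands outside the ring. N6 carries the formal negative charge and sits directly on the carbonyl carbon. And the alkene? C1 bears a methoxy group and one hydrogen, C8 a methyl group and one hydrogen, and you can see these two groups trans across the C1-C8 double bond. Which bonds change? Two bonds form: C4-C1 joins the methylene end to the methoxy-bearing carbon, and N6-C8 joins the negatively charged nitrogen to the methyl-bearing carbon. C4-N7 drops to a single bond, and C1-C8 drops to a single bond. What is new in the product? A new five-membered ring of C1, C4, N7, N6 and C8 shares the nitrogen-nitrogen bond with the original ring, and C1 and C8 are now stereocentres. Both barriers are electronic energies in the gas phase, counted from the separated molecules, on geometries from B3LYP-D3(BJ)/def2-SVP. At M06-2X/def2-TZVP this step's barrier is 14.0 kcal/mol, at ωB97M-V/def2-TZVP 12.4 kcal/mol: a move by -1.6 kcal/mol. In its class the 339 steps computed alike have a median move of -0.7 kcal/mol; the middle eight tenths reach from -1.2 kcal/mol to -0.1 kcal/mol: this step lies under the lower end of that span. Take the barrier at M06-2X/def2-TZVP of a next step computed alike and add the median of its class; the barrier at ωB97M-V/def2-TZVP should lie within 0.6 kcal/mol of that: in eight of ten cases or more a counted step stayed within the allowance. Taken as it is, this step's barrier at M06-2X/def2-TZVP misses the one at ωB97M-V/def2-TZVP by 1.6 kcal/mol; the sum with the median is 13.3 kcal/mol, 0.9 kcal/mol the distance left: outside the allowance. This step is not among the 339 steps counted.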